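Which bonds have to be made and which broken in `CS(=O)(=O)[N:1]=[N+:2]=[N-:8].CC(C)[C:5]#[C:6]C>>CC(C)[c:5]1[n:8][n:2][n:1](S(C)(=O)=O)[c:6]1C`? Two bonds form, N1-C6 and N8-C5. The drawing marks none that breaks: every atom of the two molecules is still there on the right-hand side. What do these labels sit on? In `CS(=O)(=O)[N:1]=[N+:2]=[N-:8]`, N1 carries the sulfonyl group and N8 is the terminal nitrogen; in `C[C:6]#[C:5]C(C)C`, C5 carries the isopropyl group and C6 the methyl group. Read from the labels, N1 joins the methyl-bearing carbon and N8 the isopropyl-bearing carbon, and the product `C[c:6]1[c:5](C(C)C)[n:8][n:2][n:1]1S(C)(=O)=O` holds a five-membered ring of three nitrogens and two carbons. C6-C5 stands as a triple bond on the left and as a ring bond on the right; N2-N8 stands in the nitrogen chain on the left and in the ring on the right.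

The step drawn here, read from left to right, is a 1,3-dipolar cycloaddition of an azide to an alkyne.

What has to be known is how high the saddle point lies, and any such height belongs to some level. The saddle point and the minima on both sides were optimised at B3LYP-D3(BJ)/def2-SVP. Every other level here is a single point on those geometries. What follows is electronic energy at B3LYP-D3(BJ)/def2-SVP in the gas phase, with each barrier counted from the separated molecules, wherever nothing else is named.

Two questions stay open. What does going to ωB97X-D/def2-SVP do to the barrier? And what does going to ωB97X-D/def2-TZVP do to it? To begin, with B3LYP-D3(BJ)/def2-SVP as the reference, ωB97X-D/def2-SVP//B3LYP-D3(BJ)/def2-SVP gives a barrier, counted from the separated molecules, that is 4.7 kcal/mol higher, in electronic energy in the gas phase. For the second of the two single points, with B3LYP-D3(BJ)/def2-SVP as the reference, ωB97X-D/def2-TZVP//B3LYP-D3(BJ)/def2-SVP gives a barrier, counted from the separated molecules, that is 8.6 kcal/mol higher, in electronic energy in the gas phase. Those are differences, and a sceptic wants the heights themselves. How high, then, is the saddle point at each level? The barrier in electronic energy above the separated molecules in the gas phase, always with the saddle point and the minima on both sides as optimised at B3LYP-D3(BJ)/def2-SVP, comes to 12.4 kcal/mol at B3LYP-D3(BJ)/def2-SVP, 17.1 kcal/mol at ωB97X-D/def2-SVP and 21.0 kcal/mol at ωB97X-D/def2-TZVP.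

The saddle point is one question and the two ends of the step are another. What separates the two sides at each of these levels? At the geometry's own level the step carries a -67.7 kcal/mol reaction energy at B3LYP-D3(BJ)/def2-SVP in the gas phase, in electronic energy, between the separate, relaxed molecules of the two sides. The first single point brings a -73.8 kcal/mol reaction energy at ωB97X-D/def2-SVP//B3LYP-D3(BJ)/def2-SVP in the gas phase, in electronic energy, between the separate, relaxed molecules of the two sides. The last of the three comes to a -64.3 kcal/mol reaction energy at ωB97X-D/def2-TZVP//B3LYP-D3(BJ)/def2-SVP in the gas phase, in electronic energy, between the separate, relaxed molecules of the two sides.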